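A: Start with the drawing, `C[C:7](C)=[CH:8][C:6]#[C:3][NH2:4]`. C7 carries two methyl groups and is doubly bonded to C8, which bears one hydrogen. C8 is singly bonded to C6, C6 is triply bonded to C3, and C3 holds the amino nitrogen N4.

B: And the other side of the arrow?

A: `C[C:7]1(C)[C:6]([C-:3]=[NH2+:4])=[CH:8]1`. C7-C6 forms, so C7, C8 and C6 end up in one small ring with both methyl groups still on C7. In the drawing C7-C8 drops to a single bond and C8-C6 rises to a double bond.

B: Outside the ring?

A: C3-C6 is drawn single in the product. N4-C3 rises to a double bond. The formal charges are minus on C3 and plus on N4.

B: What does the saddle point look like?

A: There the reacting atoms form a ring of three atoms.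

B: Then we need conventions for any energy we quote.

A: For what comes next, the level is B3LYP-D3(BJ)/def2-SVP in the gas phase and the energies are given in electronic energy, unless something else is named; a barrier is counted from the minimum at the reactant end of the path. The saddle point and the minima on both sides were optimised at that level, and each other level is a single point on those geometries.

B: My questions, then. How much does the dispersion term do to the barrier? How does the barrier respond to each of the other levels?

A: For the dispersion term, the calculation says that at B3LYP-D3(BJ)/def2-SVP, in electronic energy, the D3(BJ) dispersion term moves the barrier, counted from the minimum at the reactant end of the path, by 0.5 kcal/mol, which counts as about the same.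

B: Next the first change of level.

A: The calculation finds that going from B3LYP-D3(BJ)/def2-SVP to M06-2X/def2-TZVP//B3LYP-D3(BJ)/def2-SVP, in electronic energy in the gas phase, raises the barrier, counted from the minimum at the reactant end of the path, by 3.7 kcal/mol.

B: And the remaining one?

A: There, going from B3LYP-D3(BJ)/def2-SVP to ωB97M-V/def2-TZVP//B3LYP-D3(BJ)/def2-SVP, in electronic energy in the gas phase, raises the barrier, counted from the minimum at the reactant end of the path, by 1.9 kcal/mol.

B: Now the barriers themselves, in that order of levels.

A: As the calculation gives it, the barrier in electronic energy above the minimum at the reactant end of the path in the gas phase, always with the saddle point and the minima on both sides as optimised at B3LYP-D3(BJ)/def2-SVP, comes to 53.4 kcal/mol at B3LYP-D3(BJ)/def2-SVP, 53.9 kcal/mol at B3LYP/def2-SVP, 57.1 kcal/mol at M06-2X/def2-TZVP and 55.3 kcal/mol at ωB97M-V/def2-TZVP.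

B: How does the product minimum stand against the reactant minimum at the geometry's own level?

A: The calculation gives a reaction energy in electronic energy between the minima at the two ends of the path at B3LYP-D3(BJ)/def2-SVP in the gas phase that comes to 44.6 kcal/mol.

B: With the dispersion term taken out?

A: Then it gives a reaction energy in electronic energy between the minima at the two ends of the path at B3LYP/def2-SVP//B3LYP-D3(BJ)/def2-SVP in the gas phase that comes to 45.2 kcal/mol.

B: And the two remaining levels?

A: One single point yields a reaction energy in electronic energy between the minima at the two ends of the path at M06-2X/def2-TZVP//B3LYP-D3(BJ)/def2-SVP in the gas phase that comes to 45.0 kcal/mol.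

B: The other?

A: That calculation yields a reaction energy in electronic energy between the minima at the two ends of the path at ωB97M-V/def2-TZVP//B3LYP-D3(BJ)/def2-SVP in the gas phase that comes to 43.3 kcal/mol.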